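What can be trusted before any energy exists? Only the drawings. In both reactants, `C[Si](C)(C)[C@@H:8]1[C:3](=O)[CH:5]=[C:1]1OC(F)(F)F` and `C[Si](C)(C)[C@H:8]1[C:3](=O)[CH:5]=[C:1]1c1ncco1`, the carbonyl carbon C3 is bonded to C5 and to C8, C8 carries the trimethylsilyl group, and C5 is doubly bonded to C1, which also closes the ring to C8. The one difference stands on C1: a trifluoromethoxy group in one member, an oxazol-2-yl group in the other. The bond that must break is C3-C8. C1-C8 rises to a double bond, C3-C5 rises to a double bond, and C5-C1 drops to a single bond. The varied group sits on an atom whose bonds change, next to C8, one end of the breaking bond, and it stays on C1 in the products `C[Si](C)(C)/C=C(/C=C=O)OC(F)(F)F` and `C[Si](C)(C)/C=C(/C=C=O)c1ncco1`.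

What should a change on C1 do to the barrier? The forecaster reasoned that a conjugating ring on C1 would delocalize the character developing along the chain from C8 to C3. It expected the oxazol-2-yl group to stabilize the transition state relative to the reactant. The forecaster thought that the trifluoromethoxy group would stabilize its reactant through the oxygen lone pair and offer the transition state nothing comparable. The oxazol-2-yl member should then have the lower barrier, and the forecaster guessed a size for the gap.

Barriers are counted from the reactant at its lowest located minimum; unless something else is named they are given in electronic energy, in the gas phase, at ωB97M-V/def2-TZVP//B3LYP-D3(BJ)/def2-SVP. On the order of the two members: the blind forecast that the oxazol-2-yl member would have the lower barrier does not hold: the barrier in electronic energy above the reactant at its lowest located minimum at ωB97M-V/def2-TZVP//B3LYP-D3(BJ)/def2-SVP in the gas phase for the oxazol-2-yl member, 27.9 kcal/mol, is higher than that for the trifluoromethoxy member, 25.3 kcal/mol. The blind forecast of 2.5 kcal/mol for the gap by which the oxazol-2-yl member would lie below the other, both barriers taken in electronic energy above the reactant at its lowest located minimum at ωB97M-V/def2-TZVP//B3LYP-D3(BJ)/def2-SVP in the gas phase, came out 5.1 kcal/mol too large. What separates the two members, in one figure? The barrier in electronic energy above the reactant at its lowest located minimum at ωB97M-V/def2-TZVP//B3LYP-D3(BJ)/def2-SVP in the gas phase of the trifluoromethoxy member lies 2.6 kcal/mol below that of the oxazol-2-yl member.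

Next, the transition states themselves, and one definition has to come before them: bond orders are Wiberg bond orders in the IAO basis and charges are IAO charges, at B3LYP-D3(BJ)/def2-SVP. Where on the path does each one stand? The transition state is central in both members. The bond to ask about is the one that breaks, C3-C8, together with the carbon that keeps the oxygen: the two members are about the same in the C3-C8 distance and the charge on C3, all at the transition state. The remaining end of that bond, C8, stands next to C1: the charge on C8 at the transition state of the oxazol-2-yl member, -0.50 e, is more positive than that at the transition state of the trifluoromethoxy member, -0.54 e.

Where does each step end, measured against its own reactant? The reaction energy in electronic energy between the separate, relaxed molecules of the two sides at ωB97M-V/def2-TZVP//B3LYP-D3(BJ)/def2-SVP in the gas phase for the oxazol-2-yl member, 0.4 kcal/mol, and that for the trifluoromethoxy member, 0.5 kcal/mol, are about the same. One check remains: what do the energies from the geometry optimisation give for the barriers? The barrier in electronic energy above the reactant at its lowest located minimum at B3LYP-D3(BJ)/def2-SVP in the gas phase for the oxazol-2-yl member, 24.9 kcal/mol, is higher than that for the trifluoromethoxy member, 21.8 kcal/mol.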